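I start with the drawings. The first reaction is `C[C:11](O)=[O:2].N[C:12](O)=[O:5]>>C[C@@:11]1(O)[O:5][C@:12](N)(O)[O:2]1`, and the second reaction is `C/[C:4](=[CH:10]/O)[C:6](C)(N)[CH:1]=O>>C/[C:4]([CH:10](O)[CH:1]=O)=[C:6](/C)N`. They share no molecule. I take them one at a time.

The first reaction. Two molecules go in. One is acetic acid, `C[C:11](O)=[O:2]`. Its carboxyl carbon is C11. C11 bears a methyl group, a hydroxyl group and the doubly bonded oxygen O2. The other is carbamic acid, `N[C:12](O)=[O:5]`. Its central carbon is C12. C12 bears an amino group, a hydroxyl group and the doubly bonded oxygen O5. Each molecule brings one carbon-oxygen double bond. Which bonds change? I read the product, `C[C@@:11]1(O)[O:5][C@:12](N)(O)[O:2]1`. C11-O5 forms. O2-C12 forms. That makes two new bonds, each from the carbonyl oxygen of one acid to the carbonyl carbon of the other. C11-O2 drops to a single bond. C12-O5 drops to a single bond. No bond breaks. What is there at the end that was not there at the start? A ring of four atoms, two carbons and two oxygens in alternation. C11 keeps its methyl and hydroxyl groups. C12 keeps its amino and hydroxyl groups. Both ring carbons now carry four single bonds, and both are drawn as stereocentres. The two carbonyl groups are gone. At the saddle point the reacting atoms C11, O5, C12 and O2 form a ring of four atoms. How high is the barrier, and in which kind of energy? I fix the conventions now.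

All barriers here stand at ωB97M-V/def2-TZVP on geometries from B3LYP-D3(BJ)/def2-SVP in the gas phase; the first reaction's barriers are counted from the separated molecules, the second's from the minimum at the reactant end of the path. Zero-point and thermal terms come from the frequencies at B3LYP-D3(BJ)/def2-SVP, at 298.15 K. For the first reaction, in kcal/mol: 44.1 in electronic energy, 45.0 with zero-point energy, 44.0 as an enthalpy, 58.3 as a free energy (harmonic, 1 atm), 56.5 as a free energy (low modes after Grimme, 1 M).

The second reaction. One molecule goes in, `C/[C:4](=[CH:10]/O)[C:6](C)(N)[CH:1]=O`. It is an open chain. C4 bears a methyl group and is doubly bonded to C10. C10 bears a hydrogen and a hydroxyl group, which makes this the enol end. C4 is also singly bonded to C6. C6 bears a methyl group, an amino group and the formyl group whose carbon is C1. Which bonds change? I read the product, `C/[C:4]([CH:10](O)[CH:1]=O)=[C:6](/C)N`. C1-C10 forms. C6-C1 breaks. The formyl group leaves C6 and ends on C10, and its own carbon-oxygen double bond is kept. C6-C4 rises to a double bond. C4-C10 drops to a single bond. The carbon-carbon double bond has moved along the chain. What is new at the end? C6 now stands at a double bond with its amino and methyl groups, an enamine end. C10 is now a saturated carbon with a hydroxyl group, a hydrogen and the formyl group. The enol is gone. At the saddle point the reacting atoms C1, C10, C4 and C6 form a ring of four atoms. How high is this barrier in the same five kinds of energy?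

The second reaction's barrier in kcal/mol: electronic energy 55.9; with zero-point energy 53.0; enthalpy 53.1; free energy (harmonic, 1 atm) 52.8; free energy (low modes after Grimme, 1 M) 52.9.

Now the two side by side: the first reaction starts from two molecules, the second reaction from one; in neither is a hydrogen among the atoms whose bonds form or break. I go back to the drawings and hold them next to each other. Alike: each has four labelled atoms, and in each these close a ring of four atoms at the saddle point. Each molecule that goes in bears a hydroxyl group. An amino group and a methyl group appear in both reactions. In each, two bonds change their order in the drawing. Not alike: in the first reaction two bonds form and none breaks; in the second reaction one forms and one breaks. The new bonds of the first reaction join carbon to oxygen; the new bond of the second reaction joins carbon to carbon. The first reaction ends in a ring that was not there at the start; the second reaction starts and ends with an open chain. The first reaction uses up two carbonyl groups; the second reaction keeps its one carbonyl group and moves it. These are several differences, and I keep them all in view.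

What does the step from enthalpy to free energy do in each? In the calculation, going from enthalpy to free energy (harmonic, 1 atm) moves the first reaction's barrier by +14.3 kcal/mol and the second reaction's by -0.3 kcal/mol: the first reaction's step is the higher by 14.6 kcal/mol. How does each step sit among other computed reactions of its kind? Among the 1,311 computed reactions from two molecules the step from enthalpy to free energy has a median of +12.4 kcal/mol and its first and last tenth at +10.4 kcal/mol and +14.0 kcal/mol: the first reaction's, +14.3 kcal/mol, lies above the last. Among the 7,019 computed reactions from one molecule the step from enthalpy to free energy has a median of +0.4 kcal/mol and its first and last tenth at -0.7 kcal/mol and +1.7 kcal/mol: the second reaction's, -0.3 kcal/mol, lies between these two tenths. What does the change of standard state do? From 1 atm to 1 M: the first reaction's free-energy barrier, in which two molecules become one saddle point, falls by 1.9 kcal/mol at 298.15 K (RT ln 24.46); the second reaction's, in which one species goes in, stays as it is. Where does that leave the two barriers against each other? The second reaction's barrier is the higher by 11.8 kcal/mol in electronic energy and the lower by 3.6 kcal/mol in free energy (low modes after Grimme, 1 M): the two have changed places. Is this pair alone among pairs of its kind? As in 100 of 100 pairs of this kind, the reaction from two molecules has the higher step from enthalpy to free energy. At the saddle point the two partners are one structure: what were free motions of two whole molecules are vibrations of one; that costs entropy, and so free energy at 298.15 K.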